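In `[CH:8]#[N+:3][NH-:4].C/[CH:7]=[CH:2]\CC#N>>C[C@@H:7]1[CH:8]=[N:3][NH:4][C@@H:2]1CC#N` two bonds have to be made, C8-C7 and N4-C2, and no pair of atoms loses its connection. C7-C2 drops to a single bond, and C8-N3, drawn triple in `[CH:8]#[N+:3][NH-:4]`, is drawn double in `C[C@@H:7]1[CH:8]=[N:3][NH:4][C@@H:2]1CC#N`. In `[CH:8]#[N+:3][NH-:4]` the formal charges stand on N3, positive, and N4, negative; `C[C@@H:7]1[CH:8]=[N:3][NH:4][C@@H:2]1CC#N` carries neither of them. In `C/[CH:7]=[CH:2]\CC#N`, C7 bears the methyl group and C2 bears the cyanomethyl arm. The new bonds therefore join C8 to the methyl-bearing carbon and N4 to the carbon carrying that arm. C7, C8, N3, N4 and C2 make up the five-membered ring of the drawn product.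

As drawn, from left to right, this step is a 1,3-dipolar cycloaddition of a nitrile imine to an alkene.

At the saddle point the reacting atoms form a ring of five atoms. That saddle point and the minima on both sides were optimised at B3LYP-D3(BJ)/def2-SVP, and every other level discussed here is a single point on those optimised structures. A barrier for this step is always a barrier at some named level. How high does it stand at the level of the geometry, and what reaction energy goes with it? What do those two numbers read when the basis set is replaced, and what when the functional is replaced as well?

Energies are given in electronic energy at B3LYP-D3(BJ)/def2-SVP in the gas phase and a barrier is counted from the separated molecules, unless something else is named. For this pair of molecules the calculation gives a barrier of 3.3 kcal/mol above the separated molecules, in electronic energy at B3LYP-D3(BJ)/def2-SVP in the gas phase. Beside that barrier stands a -63.4 kcal/mol reaction energy between the separate, relaxed molecules of the two sides, in electronic energy at B3LYP-D3(BJ)/def2-SVP in the gas phase.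

The basis set is the next thing to change, with the functional kept. The single point on the optimised structures returns a barrier of 6.2 kcal/mol above the separated molecules, in electronic energy at B3LYP-D3(BJ)/def2-TZVP//B3LYP-D3(BJ)/def2-SVP in the gas phase. With it comes a -57.4 kcal/mol reaction energy between the separate, relaxed molecules of the two sides, in electronic energy at B3LYP-D3(BJ)/def2-TZVP//B3LYP-D3(BJ)/def2-SVP in the gas phase. Set against B3LYP-D3(BJ)/def2-SVP, B3LYP-D3(BJ)/def2-TZVP//B3LYP-D3(BJ)/def2-SVP raises the barrier, counted from the separated molecules, by 2.9 kcal/mol; both barriers are in electronic energy in the gas phase.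

The last step in this sequence keeps that basis set and replaces the functional. This single point delivers a barrier of 9.1 kcal/mol above the separated molecules, in electronic energy at ωB97X-D/def2-TZVP//B3LYP-D3(BJ)/def2-SVP in the gas phase. Its companion is a -66.6 kcal/mol reaction energy between the separate, relaxed molecules of the two sides, in electronic energy at ωB97X-D/def2-TZVP//B3LYP-D3(BJ)/def2-SVP in the gas phase. Set against B3LYP-D3(BJ)/def2-SVP, ωB97X-D/def2-TZVP//B3LYP-D3(BJ)/def2-SVP raises the barrier, counted from the separated molecules, by 5.8 kcal/mol; both barriers are in electronic energy in the gas phase.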